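What do the drawn structures show? In `C[O:4]/[C:2](C)=[N:8]\[H]` the carbon C2 bears a methyl group, the methoxy oxygen O4 and the imine nitrogen N8, and N8 bears the hydrogen H8. In `C[N:9]=[O:1]` the nitrogen N9 bears a methyl group and is doubly bonded to O1.

Which bonds must change? The products are `C[C:2]#[N:8]` and `C[N:9]([OH:1])[O:4]C`. N9-O4 forms and O1-H8 forms. H8-N8 breaks and O4-C2 breaks. The reacting atoms H8, N8, C2, O4, N9 and O1 make up a ring of six atoms at the transition state.

How high would one put the barrier from the structures alone? The forecaster reasoned that handing a methoxy oxygen from carbon to nitrogen is intrinsically hard. It reasoned that a strong bond from O4 to carbon is given up for a weak bond to nitrogen, so the transition state should be late and high in energy.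

Which bond did it expect to be further along? The forecaster argued that the imidate fragment would become a strong acid once its bond to O4 stretches. It expected H8 to be substantially transferred at the top, with H8-N8 clearly stretched. The forecaster thought that the weak N9-O4 bond should still be long there, so hydrogen transfer would be ahead.

The RGD1 data set gives the saddle point and the energies: electronic energies at B3LYP-D3/TZVP in the gas phase, each side as the set optimised it, each molecule on its own. Ours, on the set's geometries, are the bond orders (Wiberg, IAO basis) and the IAO charges, at B3LYP-D3(BJ)/def2-SVP. The set assigned the saddle point to this reaction with a trained classifier, and it reports no path followed from it at a DFT level.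

What are the four distances in the ring? The optimised saddle point has 2.01 Å for N9-O4 and 1.28 Å for O1-H8 and 1.21 Å for H8-N8 and 2.04 Å for O4-C2 at the transition state. On the new bond to nitrogen: the forecast of 1.85 Å for N9-O4 is 0.16 Å shorter than the calculated value. For the bond that holds the hydrogen, the forecast of 1.35 Å for H8-N8 is 0.14 Å longer than the calculated value and counts as a hit.

How far has each bond come? In shares of the change in bond order, N9-O4 has made 43% of its change in bond order, and H8-N8 has made 43% of its change in bond order. The blind forecast that H8-N8 would be further along than N9-O4 at the transition state does not hold: at the transition state, N9-O4 and H8-N8 are about equally far along. The other bond to hydrogen stands beside them: O1-H8 has made 42% of its change in bond order at the transition state. The carbon-oxygen bond stands apart: O4-C2 has made 70% of its change in bond order, and the bond order of O4-C2 at the transition state, 0.30, is smaller than that of H8-N8, 0.52.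

Where does the saddle point stand between the two sides? On average the four forming and breaking bonds stand at 50% of their change in bond order at the transition state, and this is a central transition state.

How high is the climb? The calculation finds a barrier of 45.2 kcal/mol above the separate reactants. The blind forecast of 50.0 kcal/mol for the barrier lies 4.8 kcal/mol over the calculated value.

How do the two sides compare? The step comes with a 13.2 kcal/mol reaction energy. The way back has a 32.0 kcal/mol reverse barrier above the separate products. A second calculation, at the more reliable ωB97M-V/def2-TZVP//B3LYP-D3(BJ)/def2-SVP and with each molecule at its lowest located minimum, gives this step a forward barrier of 55.0 kcal/mol.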